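`C[C:9]#[N+:1][O-:2].C[C@@H](Br)[CH:5]=[O:7]`

Five reacting atoms make up the ring in which the bonds change: C9, N1, O2, C5 and O7, in `C[C:9]#[N+:1][O-:2].C[C@@H](Br)[CH:5]=[O:7]>>C[C@@H](Br)[C@@H:5]1[O:2][N:1]=[C:9](C)[O:7]1`. The step drawn here, read from left to right, is a 1,3-dipolar cycloaddition of a nitrile oxide to a carbonyl group.

Before any number, what do the structures themselves fix? The partner `C[C:9]#[N+:1][O-:2]` carries a methyl group on C9, and C9 is triply bonded to N1, which bears O2. The partner `C[C@@H](Br)[CH:5]=[O:7]` has a double bond between C5 and O7, and C5 is attached to a carbon that bears bromine and a methyl group. C9-O7 forms and O2-C5 forms, so two new bonds close the ring. O7-C5 drops to a single bond. C9-N1, drawn triple in the reactant, is drawn double in the product.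

What has to be known before anyone speaks of the barrier of this step? Which kind of energy is meant? From what zero is it counted? And how far apart do the numbers lie when only the kind of energy changes, with one and the same saddle point behind them all?

The terms of the count come ahead of everything else: barriers are counted from the separated molecules; unless something else is named they are given in electronic energy, in the gas phase, at ωB97M-V/def2-TZVP//B3LYP-D3(BJ)/def2-SVP. The starting point for this step is a barrier in electronic energy above the separated molecules at ωB97M-V/def2-TZVP//B3LYP-D3(BJ)/def2-SVP in the gas phase that comes to 8.4 kcal/mol.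

What happens once the vibrations are counted? With zero-point energy, the step shows a barrier in electronic energy with zero-point energy above the separated molecules at ωB97M-V/def2-TZVP//B3LYP-D3(BJ)/def2-SVP in the gas phase that comes to 9.6 kcal/mol. Going from electronic energy to electronic energy with zero-point energy at B3LYP-D3(BJ)/def2-SVP in the gas phase raises the barrier, counted from the separated molecules, by 1.2 kcal/mol.

And the enthalpy? Here the calculation arrives at a barrier in enthalpy above the separated molecules at ωB97M-V/def2-TZVP//B3LYP-D3(BJ)/def2-SVP in the gas phase that comes to 8.9 kcal/mol. Going from electronic energy to enthalpy at B3LYP-D3(BJ)/def2-SVP in the gas phase moves the barrier, counted from the separated molecules, by 0.5 kcal/mol, which counts as about the same.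

The next quantity is the height of the saddle point that enters the rate constant, taken at a stated temperature and standard state.

How high is the step on that scale? The step faces a barrier in free energy (harmonic, 1 atm) above the separated molecules at ωB97M-V/def2-TZVP//B3LYP-D3(BJ)/def2-SVP in the gas phase that comes to 21.3 kcal/mol. Going from electronic energy to free energy (harmonic, 1 atm) at B3LYP-D3(BJ)/def2-SVP in the gas phase raises the barrier, counted from the separated molecules, by 12.9 kcal/mol.

Does the treatment of the low modes change the answer? The computed value with that treatment is a barrier in free energy (low modes after Grimme, 1 atm) above the separated molecules at ωB97M-V/def2-TZVP//B3LYP-D3(BJ)/def2-SVP in the gas phase that comes to 21.9 kcal/mol.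

Which standard state is meant? The harmonic treatment gives a barrier in free energy (harmonic, 1 M) above the separated molecules at ωB97M-V/def2-TZVP//B3LYP-D3(BJ)/def2-SVP in the gas phase that comes to 19.4 kcal/mol. The treatment of low modes named above gives a barrier in free energy (low modes after Grimme, 1 M) above the separated molecules at ωB97M-V/def2-TZVP//B3LYP-D3(BJ)/def2-SVP in the gas phase that comes to 20.0 kcal/mol.

Where does the step lead? The path has a reaction energy in electronic energy between the minima at the two ends of the path at B3LYP-D3(BJ)/def2-SVP in the gas phase that comes to -26.3 kcal/mol. It also has a reaction energy in electronic energy between the minima at the two ends of the path at ωB97M-V/def2-TZVP//B3LYP-D3(BJ)/def2-SVP in the gas phase that comes to -35.5 kcal/mol.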